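What could the forecaster see? It could see the structures, the bonds that change, the level and the medium. It could see no number of the calculation. The step as drawn is `COCc1cccc[n:6]1.C1C[CH:1]([Cl:5])C1>>COCc1cccc[n+:6]1[CH:1]1CCC1.[Cl-:5]`. As drawn, from left to right, this step is a Menshutkin-type alkylation of an azine at nitrogen by an alkyl halide. Partner A is `COCc1cccc[n:6]1`, which bears N6, and partner B is `[Cl:5][CH:1]1CCC1`, which bears C1 and Cl5.

Partner A is a six-membered ring that holds N6, with a methoxymethyl group on the ring carbon next to N6. Partner B is a four-membered carbon ring in which C1 bears Cl5 and one hydrogen. C1 is joined to two ring carbons. On the right of the arrow N6-C1 forms and C1-Cl5 breaks, N6 carries a formal positive charge and Cl5 stands alone as chloride.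

The forecaster reasoned that N6 would attack C1 from the side opposite Cl5, in one motion. It expected a demanding substitution. The forecaster reasoned that a secondary carbon would present two ring carbons to the incoming nitrogen. It thought that the flattening at C1 would fight the four-membered ring. It judged chloride a lesser leaving group than the heavier halides. The forecaster argued that the methoxymethyl group beside N6 would be slightly withdrawing and would stand in the way of the approach. It expected the polar medium alone to work in favour of the reaction, since that medium should stabilise the developing charge separation. The forecaster concluded with one figure for the free-energy barrier above the separated molecules. For the transition state the forecaster reasoned that a neutral nucleophile and a chloride leaving group in a polar medium would leave both partial bonds appreciably stretched. It guessed one length for each of the two bonds. It expected a transition state in the middle of the path, neither clearly early nor clearly late.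

What has to be known first is what kind of path connects the two sides. The path has a single stage. Its saddle point has a single imaginary frequency of 362i cm-1. Which atoms move in that mode? Of the stretching of the two forming and breaking bonds in the imaginary mode, N6-C1 makes up 48%, and of the stretching of the two forming and breaking bonds in the imaginary mode, C1-Cl5 makes up 52%.

Any stretch needs a starting value, and the calculation has C1-Cl5 at 1.83 Å at the reactant end of the path. Stretched, the bond spans C1-Cl5 at 2.53 Å at the transition state. The forecast of 2.40 Å for C1-Cl5 is 0.13 Å shorter than the calculated value and counts as a hit.

The new bond needs its end value as well, which is N6-C1 at 1.49 Å at the product end of the path. On the way there the computed geometry has N6-C1 at 2.37 Å at the transition state. The forecast of 2.15 Å for N6-C1 is 0.22 Å shorter than the calculated value.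

Distances alone do not say how much bonding remains, so a second measure is needed. The bond orders are of Wiberg's kind, in the IAO basis and the charges are IAO charges, at B3LYP-D3(BJ)/ma-def2-SVP (with p functions on hydrogen). The saddle structure carries an N6-C1 bond order of 0.24 at the transition state and a C1-Cl5 bond order of 0.35. How far has each bond travelled? N6-C1 stands at 25% of its change in bond order, and C1-Cl5 stands at 63% of its change in bond order. On average the two forming and breaking bonds stand at 44% of their change in bond order. The blind forecast that the transition state would be central holds: the transition state is central. As for the sequence, along the path N6-C1 lags behind C1-Cl5.

Where does the charge go? Each atom needs its starting value beside it. N6 starts with a charge of -0.33 e on N6 at the reactant end of the path and then has a charge of -0.24 e on N6 at the transition state. C1 starts with a charge of -0.07 e on C1 at the reactant end of the path and then has a charge of 0.12 e on C1 at the transition state. Cl5 starts with a charge of -0.20 e on Cl5 at the reactant end of the path and then has a charge of -0.74 e on Cl5 at the transition state. Counted by molecule, partner A has given up 0.20 e of charge at the transition state, and partner B has taken up 0.20 e of charge at the transition state.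

What remains is the cost of all this. Energies are given in free energy (low modes after Grimme, 1 atm) at ωB97M-V/def2-TZVP//B3LYP-D3(BJ)/ma-def2-SVP (with p functions on hydrogen) in a conductor-like polarizable continuum model of acetonitrile, unless something else is named, and a barrier is counted from the separated molecules; the geometries were optimised in that medium too. Which partner pays for the deformation? The electronic distortion energy of partner B at B3LYP-D3(BJ)/ma-def2-SVP (with p functions on hydrogen) in a conductor-like polarizable continuum model of acetonitrile, 27.1 kcal/mol, is larger than that of partner A, 0.5 kcal/mol. The 0.5 kcal/mol of electronic energy to distort partner A, the 27.1 kcal/mol of electronic energy to distort partner B and the electronic interaction energy of -10.1 kcal/mol between them add up to the barrier of 17.5 kcal/mol in electronic energy above the separated molecules at B3LYP-D3(BJ)/ma-def2-SVP (with p functions on hydrogen) in a conductor-like polarizable continuum model of acetonitrile. What is the balance between the two ends of the step? The calculation has a -0.4 kcal/mol reaction energy in free energy (low modes after Grimme, 1 atm) between the separate, relaxed molecules of the two sides at ωB97M-V/def2-TZVP//B3LYP-D3(BJ)/ma-def2-SVP (with p functions on hydrogen) in a conductor-like polarizable continuum model of acetonitrile. How high is the pass in free energy? Keeping the structures of the saddle point and of the minima on both sides as B3LYP-D3(BJ)/ma-def2-SVP (with p functions on hydrogen) gave them, the barrier in free energy (low modes after Grimme, 1 atm) above the separated molecules in a conductor-like polarizable continuum model of acetonitrile is 29.9 kcal/mol at B3LYP-D3(BJ)/ma-def2-SVP (with p functions on hydrogen), 33.5 kcal/mol at B3LYP-D3(BJ)/def2-TZVP, 40.2 kcal/mol at M06-2X/def2-TZVP, 38.1 kcal/mol at ωB97X-D/def2-TZVP and 38.4 kcal/mol at ωB97M-V/def2-TZVP. The blind forecast of 30.0 kcal/mol for the barrier in free energy (low modes after Grimme, 1 atm) above the separated molecules at ωB97M-V/def2-TZVP//B3LYP-D3(BJ)/ma-def2-SVP (with p functions on hydrogen) in a conductor-like polarizable continuum model of acetonitrile lies 8.4 kcal/mol under the calculated value.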